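The first reaction: `C[C:3]1=[CH:11][C:7](=[O:13])[C:1](C)(O)[NH:5]1>>C[C:3]1([CH:11]=[C:7]=[O:13])[NH:5][C:1]1(C)O`. The second reaction: `C1=C[CH2:4][O:6][CH2:14][CH2:9]C1>>C(=C/[CH:4]=[O:6])/C[CH2:9][CH3:14]`. How close do the barrier of the five-membered nitrogen ring that contracts to a three-membered ring and the barrier of the seven-membered oxygen ring that opens to a chain lie at the two ends of the series, from electronic energy to free energy?

I start on the left of the first drawing and read it atom by atom. There is one ring, and it holds five atoms: C1, N5, C3, C11 and C7. Four are carbons and one is a nitrogen. N5 carries a hydrogen. C1 carries a methyl group and a hydroxyl group, and in the ring it is bonded to N5 and to C7. That gives C1 four neighbours. C3 carries a methyl group and stands between N5 and C11. C3 and C11 share a double bond, and C11 holds one hydrogen. C7 is a carbonyl carbon, with a double bond to O13. The left side is settled.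

Now the right side. The ring here holds three atoms: C1, N5 and C3. C1 still carries its methyl group and its hydroxyl group. C3 still carries its methyl group, and it also carries a chain of C11, C7 and O13. C7 has a double bond to C11 and a double bond to O13. Two double bonds meeting at one carbon: that unit stands nowhere on the left.

I compare neighbours. C1 was bonded to C7 and is now bonded to C3. C1-C3 forms. C1-C7 breaks. That is the whole count: one bond forms and one breaks. C3-C11 drops to a single bond. C7-C11 rises to a double bond. C7-O13 is drawn double on both sides, and N5-C3 is drawn single on both sides. Every hydrogen sits on the atom it started on: three on each methyl carbon, one on C11, one on N5, one on the hydroxyl oxygen. I count nine bonds to hydrogen on each side. At the transition state, four of the six named atoms form a ring, and a bond that changes only in its computed order lies outside it.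

On to the second drawing, left side. Again one ring, this time of seven atoms: six carbons and one oxygen. O6 is that oxygen, bonded to C4 and to C14, so the molecule is a cyclic ether. C14 is a methylene carbon joined to C9, and C9 is a methylene carbon too. C9 is bonded to one unlabelled methylene carbon. That carbon is bonded to one end of a carbon-carbon double bond, and the other end of that double bond is bonded to C4. I name two hydrogens after their carbons: H4 on C4 and H9 on C9. Each of those carbons holds one unnamed hydrogen beside it. I count ten bonds to hydrogen here.

The right side has no ring at all. It is an open chain of six carbons. At one end stands C4, double-bonded to O6 and still holding one hydrogen: an aldehyde group. Joined to C4 is the carbon-carbon double bond of the ring, drawn on both sides. Then come the unlabelled methylene carbon and C9, and the chain ends in C14, now a methyl group.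

I follow the hydrogens. H4 goes from C4 to C9, and H9 goes from C9 to C14. C4-H4 breaks and C9-H4 forms. C9-H9 breaks and C14-H9 forms. C14-O6 breaks, and with it the ring is gone. O6-C4 rises to a double bond. Three bonds break and two form. C9 holds two hydrogens on each side, though one of them is a new arrival. At the transition state the reacting atoms form a ring of six atoms.

Now both drawings side by side. Each left side is one molecule with one ring, and each right side is one molecule. Each holds six carbons. The nitrogen, the hydroxyl group and the two methyl groups belong to the first reaction alone. The first reaction ends with a ring and the second ends with a chain. The first moves a carbon-carbon link; the second moves two hydrogens and cuts a carbon-oxygen link.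

Setting the bonds of both drawings next to each other, I note that in the second reaction a hydrogen is among the atoms whose bonds form or break, in the first reaction none is; both start from one molecule and end as one; the two are paired because their electronic barriers lie within 5.0 kcal/mol, their heavy atoms within three, they share no molecule and are not of one class. Each barrier is counted from the minimum at the reactant end of the path; all stand at ωB97M-V/def2-TZVP on geometries from B3LYP-D3(BJ)/def2-SVP in the gas phase. A frequency calculation at B3LYP-D3(BJ)/def2-SVP gives the zero-point and thermal terms; the temperature is 298.15 K. The barrier of the first reaction, kind by kind, in kcal/mol: 89.2 (electronic energy), 85.7 (with zero-point energy), 85.9 (enthalpy), 85.7 (free energy, harmonic, 1 atm), 85.5 (free energy, low modes after Grimme, 1 M). The second reaction's barrier in kcal/mol: electronic energy 90.2; with zero-point energy 84.4; enthalpy 84.3; free energy (harmonic, 1 atm) 84.8; free energy (low modes after Grimme, 1 M) 84.6.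

Each drawing has a single structure on its left side. Moving the standard state from 1 atm to 1 M leaves both free-energy barriers as they are: in each reaction one species goes in and one saddle point comes out. The low modes' treatment after Grimme moves the first reaction's barrier by -0.2 and the second's by -0.2 kcal/mol in the last step, apart from the standard state.

The two barriers lie within 1.0 kcal/mol of each other at both ends of the series, in electronic energy and in free energy (low modes after Grimme, 1 M). Step by step, the first reaction's barrier less the second's changes by +2.3 with zero-point energy, by +0.3 on the way to enthalpy, by -0.7 on the way to free energy and by 0.0 kcal/mol in the last step: together +1.9 kcal/mol, from -1.0 kcal/mol in electronic energy to +0.9 kcal/mol in free energy (low modes after Grimme, 1 M); a plus raises the first reaction's barrier against the second's. The largest of the four parts is that of zero-point energy; among pairs of this kind (a hydrogen at the changing bonds in one reaction alone; both from one molecule to one) drawn as this one is, computed alike, in which one step leads at all, it is that step in 74 of every 100; zero-point energy and the step to free energy pull against each other. With zero-point energy the second reaction's barrier changes by -5.8 and the first reaction's by -3.5 kcal/mol: the lower step, by 2.3 kcal/mol, is the second reaction's.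

C9-H9 sits in the seven-membered ring on the carbon bonded to C14, and it breaks in the second reaction. Above 2,500 cm-1 the first reaction has nine modes in the reactant and nine at the saddle point, the second ten and eight; in both the first count equals the number of bonds to hydrogen atoms; the second reaction has two such modes fewer at its saddle point and two bonds to hydrogen that break, C4-H4 and C9-H9; the first reaction has none fewer and none that breaks. Turning to the five-membered ring and the seven-membered ring as drawn, of the two zero-point steps the modes above 2,500 cm-1 give -0.8 in the first reaction and -8.0 kcal/mol in the second, 7.2 kcal/mol apart, the lower in the second reaction; all other modes together give -2.7 in the first and +2.2 kcal/mol in the second. For my own pair, the nitrogen ring and the oxygen ring, as in 79 of 100 pairs of this kind, the reaction with a hydrogen among the atoms whose bonds form or break has the lower zero-point step; this share is counted over all pairs of the kind, and asks only which zero-point step is the lower. The modes above 2,500 cm-1 are the stretches of the bonds to hydrogen; in the second reaction the two bonds to hydrogen that break have no such stretch at the saddle point, and these stretches' zero-point energy comes off the barrier; the modes above 2,500 cm-1 put 7.2 kcal/mol between the two zero-point steps, and all other modes together take back 4.9 kcal/mol of it.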